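`C1COC(/[CH:5]=[CH:1]\[CH2:8][O:9][CH:7]=[CH2:4])O1`

Two bonds to account for here: C4-C5 forms and O9-C8 breaks. In the same step C7-O9 rises to a double bond, C8-C1 rises to a double bond, C4-C7 drops to a single bond and C1-C5 drops to a single bond. The whole change, with labels: `C1COC(/[CH:5]=[CH:1]\[CH2:8][O:9][CH:7]=[CH2:4])O1>>C1COC([C@H:5]([CH2:4][CH:7]=[O:9])[CH:1]=[CH2:8])O1`.

The starting material is `C=COC/C=C\C1OCCO1`, labelled `C1COC(/[CH:5]=[CH:1]\[CH2:8][O:9][CH:7]=[CH2:4])O1`. Reading along its chain: the terminal methylene carbon C4 is double-bonded to C7, C7 carries the ether oxygen O9, O9 is attached to the methylene carbon C8, C8 is attached to C1, and C1 is double-bonded to C5. The double bond between C1 and C5 is drawn Z, with C8 and the ring on the same side. C5 carries the acetal carbon of a dioxolane ring. That ring has five atoms, two oxygens and three carbons, with the acetal carbon between the two oxygens and two methylene carbons closing the other side.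

Of the six chain atoms, C5 alone carries a group other than hydrogen or the chain itself. C4 and C5 are the two ends of the chain, so at the transition state these atoms make a ring of six atoms, a chair.

The product is `C=C[C@@H](CC=O)C1OCCO1`, labelled `C1COC([C@H:5]([CH2:4][CH:7]=[O:9])[CH:1]=[CH2:8])O1`, an isomer of the reactant. O9 ends up as the carbonyl oxygen of an aldehyde at C7, and C4 is a methylene group linking C7 to C5. C1 and C8 make up a vinyl group on C5, with C8 as its terminal methylene. The dioxolane ring stays on C5, unchanged. So C5 bears four different groups: hydrogen, the dioxolane ring, the vinyl group and the arm that ends in the aldehyde. It is drawn with one defined configuration.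

For this reaction's class there is a card, counted over 51 reactions that we computed ourselves; as drawn, each is a Claisen-type [3,3]-sigmatropic rearrangement of an allyl vinyl or allyl aryl ether, sulfide or amine, and each has a path that joins its two ends; all of them are computed here along the path that passes through a chair-shaped saddle point, start from a 6-substituted allyl vinyl ether, and vary in the (Z) group on the end carbon of the allyl part. At ωB97M-V/def2-TZVP//B3LYP-D3(BJ)/def2-SVP in the gas phase, all energies are electronic; a barrier counts from the minimum at the reactant end of the path. The card's median barrier is 32.1 kcal/mol, and eight of ten of its barriers lie between 31.1 kcal/mol and 34.0 kcal/mol. With each member left out in turn, the median of the others misses its barrier by 1.0 kcal/mol on the mean and comes within two kcal/mol for 96% of them. For this reaction the estimate, the median of the other members, is 32.2 kcal/mol. The barrier from the calculation itself is 31.2 kcal/mol. Among the card's barriers this one lies at the lower edge of the span that holds eight of ten. At 1.0 kcal/mol too high, the estimate's miss is about as large as the card's mean error of 1.0 kcal/mol. At the saddle point, C4-C5: between 2.35 Å and 2.44 Å in eight of ten of the card's reactions, 2.40 Å by the card's estimate, 2.35 Å in the calculation; O9-C8: between 1.90 Å and 2.01 Å in eight of ten of the card's reactions, 1.96 Å by the card's estimate, 1.90 Å in the calculation. The saddle point is central, judged by how far the bond changes have come.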